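The forecaster had the drawing, the bonds that change, the level of theory and the medium, and that was all: it saw no energy, no distance and no bond order from the calculation.

The step as drawn is `CC(C)[C@H:6]([O:8][CH:4]=[CH2:2])[C:9]#[C:7]C>>CC(C)[CH:6]=[C:9]=[C:7](C)[CH2:2][CH:4]=[O:8]`.

A synthetic chemist reads the left side from the oxygen outward. O8 is the hinge of the molecule. On one side it carries C4, and C4 is double-bonded to the end carbon C2, a plain vinyl group. On the other side O8 carries C6, a stereocentre with one hydrogen and an isopropyl group. C6 also holds C9, and C9 is triple-bonded to C7, which bears a methyl group. The chain from C2 through C4, O8, C6 and C9 to C7 holds six atoms.

Now compare the two sides. C2-C7 is the new bond, and O8-C6 is lost. C4-O8 rises to a double bond, giving an aldehyde at the oxygen end. C2-C4 drops to a single bond. C6-C9 rises to a double bond, and C9-C7 goes from triple to double, leaving C6, C9 and C7 as the allene of the product.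

As drawn, from left to right, this step is a propargyl Claisen-type [3,3]-sigmatropic rearrangement to an allene.

In the computed transition state, the group on the carbon losing its bond to oxygen is pseudo-axial: seen along the breaking bond, it lies nearer than that carbon's hydrogen to the carbon beyond the oxygen; the pseudo-equatorial arrangement was not computed, so this barrier is that of the pseudo-axial arrangement alone and is not shown to be the reaction's lowest.

The forecaster reasoned that the whole change would be a single reorganisation with no intermediate on the way. The forecaster argued that the methyl group on C7 would push the barrier up a little. The forecaster reasoned that bending the triple bond toward the allene shape would add further cost. It judged that the cyclic transition state would be tighter than the open reactant. The forecaster guessed a figure for the free-energy barrier from these points. It guessed a length for the forming C2-C7 and another for the breaking O8-C6. It expected both bonds to have changed to a like degree. The transition state should then sit centrally along the path, clearly neither early nor late.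

Now to the calculation, and to the geometry of the bond being lost. In the computed path that bond runs from O8-C6 at 1.43 Å at the reactant end of the path to O8-C6 at 1.91 Å at the transition state. The forecast of 1.95 Å for O8-C6 came out 0.04 Å too long, which counts as a hit.

The new bond finishes as C2-C7 at 1.52 Å at the product end of the path, and on the way there the path passes through C2-C7 at 2.30 Å at the transition state. The forecast of 2.25 Å for C2-C7 came out 0.05 Å too short, which counts as a hit.

Distances alone leave open how much bonding is in place. By bond order is meant the Wiberg bond order in the IAO basis, by charge the IAO charge, at B3LYP-D3(BJ)/def2-SVP. The two drawn bonds show a C2-C7 bond order of 0.28 at the transition state and an O8-C6 bond order of 0.44. On the oxygen side of the ring stand a C4-O8 bond order of 1.37 and a C2-C4 bond order of 1.54. On the other side come a C6-C9 bond order of 1.36 and a C9-C7 bond order of 2.41.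

C2-C7 has made 28% of its change in bond order, and O8-C6 has made 53% of its change in bond order. At the transition state, O8-C6 is further along than C2-C7. In bond order, the two bonds have thus changed less evenly than the forecaster expected. On average the two forming and breaking bonds stand at 40% of their change in bond order at the transition state. The step carries a synchronicity of 0.70 at the transition state. As for its place along the path, the blind forecast that the transition state would be central holds: the transition state is central.

Now for the energy. Barriers are counted from the reactant at its lowest located minimum; unless something else is named they are given in free energy (low modes after Grimme, 1 M), in the gas phase, at M06-2X/def2-TZVP//B3LYP-D3(BJ)/def2-SVP. From reactant to product the calculation gives a reaction energy in free energy (low modes after Grimme, 1 M) between the separate, relaxed molecules of the two sides at M06-2X/def2-TZVP//B3LYP-D3(BJ)/def2-SVP in the gas phase that comes to -14.4 kcal/mol. To get there the reactant has to cross a barrier in free energy (low modes after Grimme, 1 M) above the reactant at its lowest located minimum at M06-2X/def2-TZVP//B3LYP-D3(BJ)/def2-SVP in the gas phase that comes to 34.6 kcal/mol. The blind forecast of 30.0 kcal/mol for the barrier in free energy (low modes after Grimme, 1 M) above the reactant at its lowest located minimum at M06-2X/def2-TZVP//B3LYP-D3(BJ)/def2-SVP in the gas phase came out 4.6 kcal/mol too low.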